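In `C/[CH:6]=[CH:1]/[CH2:9][SiH3:8]` the silyl group sits on the methylene carbon C9. C9 is bonded to C1, and C1 carries a double bond to C6, which holds a methyl group. In `C[C@H:6]([CH:1]=[CH2:9])[SiH3:8]` the methyl group is still on C6, the silyl group stands on C6 as well, and the double bond lies between C1 and C9 at the end of the chain.

Si8-C6 forms and Si8-C9 breaks. C9-C1 rises to a double bond, and C1-C6 drops to a single bond. The step drawn here, read from left to right, is a 1,3-silyl shift of an allylsilane.

What is open? How high is the saddle point between these two structures, how does the number move from one kind of energy to the next, and from which starting point is it counted? For the energies, the level is ωB97M-V/def2-TZVP//B3LYP-D3(BJ)/def2-SVP in the gas phase and the energies are given in electronic energy, unless something else is named; a barrier is counted from the reactant at its lowest located minimum. The migrating silyl group meets a barrier in electronic energy above the reactant at its lowest located minimum at ωB97M-V/def2-TZVP//B3LYP-D3(BJ)/def2-SVP in the gas phase that comes to 48.8 kcal/mol.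

Does zero-point energy move this number? The step comes out with a barrier in electronic energy with zero-point energy above the reactant at its lowest located minimum at ωB97M-V/def2-TZVP//B3LYP-D3(BJ)/def2-SVP in the gas phase that comes to 47.7 kcal/mol. Going from electronic energy to electronic energy with zero-point energy at B3LYP-D3(BJ)/def2-SVP in the gas phase lowers the barrier, counted from the reactant at its lowest located minimum, by 1.1 kcal/mol.

And enthalpy? This saddle point has a barrier in enthalpy above the reactant at its lowest located minimum at ωB97M-V/def2-TZVP//B3LYP-D3(BJ)/def2-SVP in the gas phase that comes to 47.2 kcal/mol. Going from electronic energy to enthalpy at B3LYP-D3(BJ)/def2-SVP in the gas phase lowers the barrier, counted from the reactant at its lowest located minimum, by 1.6 kcal/mol.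

Free energy is the next kind to ask about. The calculation finds a barrier in free energy (harmonic, 1 atm) above the reactant at its lowest located minimum at ωB97M-V/def2-TZVP//B3LYP-D3(BJ)/def2-SVP in the gas phase that comes to 48.7 kcal/mol. Going from electronic energy to free energy (harmonic, 1 atm) at B3LYP-D3(BJ)/def2-SVP in the gas phase moves the barrier, counted from the reactant at its lowest located minimum, by 0.1 kcal/mol, which counts as about the same.

What of the low modes? Their separate treatment gives a barrier in free energy (low modes after Grimme, 1 atm) above the reactant at its lowest located minimum at ωB97M-V/def2-TZVP//B3LYP-D3(BJ)/def2-SVP in the gas phase that comes to 48.5 kcal/mol. Going from electronic energy to free energy (low modes after Grimme, 1 atm) at B3LYP-D3(BJ)/def2-SVP in the gas phase moves the barrier, counted from the reactant at its lowest located minimum, by 0.3 kcal/mol, which counts as about the same.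

A standard state for dissolved species is the fixed concentration to which the free energy of each species is referred. Referred to that state, the step has a barrier in free energy (harmonic, 1 M) above the reactant at its lowest located minimum at ωB97M-V/def2-TZVP//B3LYP-D3(BJ)/def2-SVP in the gas phase that comes to 48.7 kcal/mol. With the low modes treated separately once again, it has a barrier in free energy (low modes after Grimme, 1 M) above the reactant at its lowest located minimum at ωB97M-V/def2-TZVP//B3LYP-D3(BJ)/def2-SVP in the gas phase that comes to 48.5 kcal/mol.

From where is the barrier counted? The barriers so far start from the reactant at its lowest located minimum. A second starting point is the minimum at the reactant end of the path. Counted from there, the step has a barrier in electronic energy above the minimum at the reactant end of the path at ωB97M-V/def2-TZVP//B3LYP-D3(BJ)/def2-SVP in the gas phase that comes to 48.8 kcal/mol.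

Where does the step lead? The step has a reaction energy of 3.3 kcal/mol in electronic energy between the minima at the two ends of the path at ωB97M-V/def2-TZVP//B3LYP-D3(BJ)/def2-SVP in the gas phase. It also has a reaction energy of 3.8 kcal/mol in electronic energy between the minima at the two ends of the path at B3LYP-D3(BJ)/def2-SVP in the gas phase.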